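`C[CH:4]=[N+:3]=[N-:1].C[CH:9]=[S:2]`

A methyl group and one hydrogen sit on C4 of the diazo compound `C[CH:4]=[N+:3]=[N-:1]`, and a methyl group and one hydrogen sit on C9 of the thiocarbonyl compound `C[CH:9]=[S:2]`. C4 is doubly bonded to N3, which carries the formal positive charge, and the terminal N1 carries the formal negative charge; C9 is doubly bonded to S2. The product is `C[C@@H:4]1[N:3]=[N:1][C@@H:9](C)[S:2]1`. As drawn, from left to right, this step is a 1,3-dipolar cycloaddition of a diazo compound to a thiocarbonyl group. Two bonds form: C4-S2 and N1-C9. They close a ring of five atoms, running C4, N3, N1, C9, S2 and back to C4. C4-N3 drops to a single bond, and S2-C9 drops to a single bond. The formal charges on N3 and N1 are gone in the product, which is drawn neutral at every atom. C4 and C9 are stereocentres in the product, each drawn with a defined configuration. One set of geometries, optimised at B3LYP-D3(BJ)/def2-SVP, serves both levels; a reaction energy is the difference between the separate, relaxed molecules of the two sides; electronic energies in the gas phase are used throughout. The reaction energy of this step is -28.7 kcal/mol at B3LYP/def2-SVP, -34.9 kcal/mol at B3LYP-D3(BJ)/def2-SVP, a shift of -6.2 kcal/mol. For this class (71 counted steps), the shift has a median of -8.1 kcal/mol, eight of ten from -9.5 kcal/mol to -6.2 kcal/mol; among those counted, this step lies at the upper end of that span. For a further step in this class, take 8.1 kcal/mol off its reaction energy at B3LYP/def2-SVP to estimate the one at B3LYP-D3(BJ)/def2-SVP; 1.9 kcal/mol is the margin, as far as that span reaches from the median; the margin is on the shift between the two levels alone, not on how accurate either level is. This step by the rule: -28.7 kcal/mol less 8.1 kcal/mol comes to -36.8 kcal/mol; the value computed at B3LYP-D3(BJ)/def2-SVP is -34.9 kcal/mol; the two values lie 1.9 kcal/mol apart, inside the margin.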